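When the ketene `O=[C:9]=[C:3](F)F` adds across the alkyne `CC[C:1]#[C:4]CC(C)C` in either of its two orientations, how high is the barrier on each path, and what sets the two transition states apart?

Both paths share their partners and their kind of change. Each joins the two carbons of the ketene to the two carbons of the triple bond, and each closes a ring of four carbon atoms. Every new bond links a ketene carbon to an alkyne carbon, and nothing forms or breaks at fluorine or oxygen. In the ketene, C9 is the carbonyl carbon and C3 carries both fluorines. In the alkyne, C1 bears the ethyl group and C4 the isobutyl group. On both paths C3-C9 drops to a single bond, and the triple bond C1-C4 ends as the double bond of the ring.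

The fork lies in the pairing of these atoms. The paths are named by the alkyne carbon that meets the carbonyl carbon: the heavier-group carbon or the lighter-group carbon. The heavier-group carbon to carbonyl carbon path is drawn as `O=[C:9]=[C:3](F)F.CC[C:1]#[C:4]CC(C)C>>CC[C:1]1=[C:4](CC(C)C)[C:9](=O)[C:3]1(F)F`. It forms C9-C4 and C3-C1 and ends in `CCC1=C(CC(C)C)C(=O)C1(F)F`, with the carbonyl carbon bonded to the ring carbon that bears the isobutyl group. The lighter-group carbon to carbonyl carbon path is drawn as `O=[C:9]=[C:3](F)F.CC[C:1]#[C:4]CC(C)C>>CC[C:1]1=[C:4](CC(C)C)[C:3](F)(F)[C:9]1=O`. It forms C9-C1 and C3-C4 and ends in `CCC1=C(CC(C)C)C(F)(F)C1=O`, with the carbonyl carbon bonded to the ring carbon that bears the ethyl group. The two products have the same formula and differ in which alkyne carbon lies beside the carbonyl carbon.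

Progress along a path is told through bond orders: by bond order is meant the Wiberg bond order in the IAO basis, at B3LYP-D3(BJ)/def2-SVP. Three questions are open. How high is each barrier? Which new bond has come further at each transition state? Where do the two reaction energies lie?

Follow the heavier-group carbon to carbonyl carbon path to its transition state. The two bonds to watch are C9-C4, between the carbonyl carbon and the alkyne, and C3-C1, between the fluorine-bearing carbon and the alkyne. C9-C4 stands at 34% of its change in bond order at the transition state of the heavier-group carbon to carbonyl carbon path, and C3-C1 stands at 7% of its change in bond order. Now take the lighter-group carbon to carbonyl carbon path, with C9-C1 and C3-C4 as its pair. C9-C1 stands at 32% of its change in bond order at the transition state of the lighter-group carbon to carbonyl carbon path, and C3-C4 stands at 6% of its change in bond order.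

Next come the barriers. Unless something else is named, barriers are counted from the complex of the two partners and given in electronic energy, in the gas phase, at ωB97M-V/def2-TZVP//B3LYP-D3(BJ)/def2-SVP. Set side by side, the barrier in electronic energy above the complex of the two partners at ωB97M-V/def2-TZVP//B3LYP-D3(BJ)/def2-SVP in the gas phase on the heavier-group carbon to carbonyl carbon path, 6.4 kcal/mol, and that on the lighter-group carbon to carbonyl carbon path, 5.8 kcal/mol, are about the same. Put as a gap, the barrier in electronic energy above the complex of the two partners at ωB97M-V/def2-TZVP//B3LYP-D3(BJ)/def2-SVP in the gas phase of the lighter-group carbon to carbonyl carbon path and that of the heavier-group carbon to carbonyl carbon path lie 0.6 kcal/mol apart, which counts as about the same. As the verdict on the two paths, the lighter-group carbon to carbonyl carbon path and the heavier-group carbon to carbonyl carbon path lie too close to name a winner.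

What then sets the two transition states apart? The two paths are about the same in the mean share of their change in bond order that the two forming bonds have made and the synchronicity, all at the transition state. Which new bond has come further on each path? At the transition state of the heavier-group carbon to carbonyl carbon path, C3-C1 is less advanced than C9-C4, and C9-C1 is further along than C3-C4 at the transition state of the lighter-group carbon to carbonyl carbon path. Where on the path do the two saddle points stand? The transition state is early in both paths.

The two paths end in different rings, and the last open question concerns those ends. The reaction energy in electronic energy between the minima at the two ends of the path at ωB97M-V/def2-TZVP//B3LYP-D3(BJ)/def2-SVP in the gas phase on the heavier-group carbon to carbonyl carbon path, -67.9 kcal/mol, is higher than that on the lighter-group carbon to carbonyl carbon path, -71.3 kcal/mol.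

The optimised geometries carry a second pair of barriers. One is a barrier of 5.0 kcal/mol in electronic energy above the complex of the two partners at B3LYP-D3(BJ)/def2-SVP in the gas phase on the heavier-group carbon to carbonyl carbon path. The other is a barrier of 3.9 kcal/mol in electronic energy above the complex of the two partners at B3LYP-D3(BJ)/def2-SVP in the gas phase on the lighter-group carbon to carbonyl carbon path.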